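`C[C@@H:7]([O:5]N)[CH2:6][OH:8]`

Which of the bonds C7-O8, C6-O5, C7-O5 and C6-O8 have to be made and which broken in `C[C@@H:7]([O:5]N)[CH2:6][OH:8]>>C[C@H:7]([OH:8])[CH2:6][O:5]N`? Two carbon-oxygen bonds form and two carbon-oxygen bonds break: this step and the other members of its class, steps that start from one molecule, taken from two public data sets and computed anew, share this pattern of bonds. For the class it counts which bonds change and which of them share an atom, nothing else in the molecule; no member has more than 9 non-hydrogen atoms.

What is the reactant? It is a three-carbon chain with oxygen substituents on two neighbouring carbons. C7 is a stereocentre and bears a methyl group, one hydrogen, the methylene carbon C6 and the oxygen O5. O5 belongs to an aminooxy group, and its other neighbour is the nitrogen of a terminal amino group. C6 bears two hydrogens and the hydroxyl oxygen O8.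

Which bond goes with which change? C7-O5 breaks, and this takes the aminooxy group off C7. C6-O8 breaks, and this takes the hydroxyl oxygen off C6. C7-O8 forms between the secondary carbon and the hydroxyl oxygen, and C6-O5 forms between the methylene carbon and the aminooxy oxygen.

What is new in the product? C7 now bears the hydroxyl group through O8, and C6 bears the aminooxy group through O5. C7 is drawn with opposite handedness in the two molecules.

What shape do the reacting atoms take on the way? At the saddle point they form a ring of four atoms.

Barriers from the minimum at the reactant end of the path, in electronic energy, in the gas phase, on geometries optimised at B3LYP-D3(BJ)/def2-SVP.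

From M06-2X/def2-TZVP to ωB97M-V/def2-TZVP this step's barrier goes from 92.2 kcal/mol to 86.2 kcal/mol: by -6.0 kcal/mol. The class's own record, 127 steps computed alike: a median move of -5.4 kcal/mol, eight of ten from -6.3 kcal/mol to -3.8 kcal/mol: this step lies inside that span. What carries over to a next step computed alike is the barrier at M06-2X/def2-TZVP plus the class's median, with an allowance of 1.6 kcal/mol, as an estimate of the barrier at ωB97M-V/def2-TZVP: of the steps counted, eight of ten or more bear that out. If nothing is added, this step's barrier at M06-2X/def2-TZVP is 6.0 kcal/mol off the one at ωB97M-V/def2-TZVP; the sum with the median, 86.8 kcal/mol, is 0.6 kcal/mol off, within the allowance. This step is itself among the 127 steps counted.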